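The step as drawn is `Cc1cc(-c2ccc(F)cc2)c[n:3][c:2]1[N:5]=[N+:1]=[N-:4]>>Cc1cc(-c2ccc(F)cc2)c[n:3]2[c:2]1[n:5][n:1][n:4]2`. On the left stands a six-membered ring with one nitrogen in it and two substituents besides the azide chain. C2 carries that chain, which runs N5, N1, N4, with a formal positive charge on N1 and a formal negative charge on N4. N3 is the ring nitrogen bonded to C2. The other ring neighbour of C2 bears the methyl group, and the fluorophenyl group stands on the ring carbon with one ring carbon between it and N3.

On the right the same six-membered ring is fused to a five-membered ring of four nitrogens and one carbon. One bond forms, N3-N4, and it joins the ring nitrogen to the end of the chain. As drawn, from left to right, this step is an azide-tetrazole ring closure.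

How high is the saddle point on the way to that bond? What follows is electronic energy at ωB97M-V/def2-TZVP on geometries from B3LYP-D3(BJ)/def2-SVP in the gas phase, with each barrier counted from the reactant at its lowest located minimum, wherever nothing else is named. The calculation places the step at a barrier of 19.6 kcal/mol above the reactant at its lowest located minimum, in electronic energy at ωB97M-V/def2-TZVP//B3LYP-D3(BJ)/def2-SVP in the gas phase.

What becomes of this number when the bare electronic energy gives way to other kinds of energy? Zero-point energy is the energy of vibration that a molecule retains even in its lowest state. With that term included, the step has a barrier of 19.0 kcal/mol above the reactant at its lowest located minimum, in electronic energy with zero-point energy at ωB97M-V/def2-TZVP//B3LYP-D3(BJ)/def2-SVP in the gas phase. The barrier, counted from the reactant at its lowest located minimum, moves by 0.6 kcal/mol when electronic energy with zero-point energy takes the place of electronic energy at B3LYP-D3(BJ)/def2-SVP in the gas phase: the two values count as about the same.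

Enthalpy is the next kind, and here the step shows a barrier of 18.5 kcal/mol above the reactant at its lowest located minimum, in enthalpy at ωB97M-V/def2-TZVP//B3LYP-D3(BJ)/def2-SVP in the gas phase. The barrier, counted from the reactant at its lowest located minimum, falls by 1.1 kcal/mol when enthalpy takes the place of electronic energy at B3LYP-D3(BJ)/def2-SVP in the gas phase.

Free energy comes next, with a barrier of 19.9 kcal/mol above the reactant at its lowest located minimum, in free energy (harmonic, 1 atm) at ωB97M-V/def2-TZVP//B3LYP-D3(BJ)/def2-SVP in the gas phase. The barrier, counted from the reactant at its lowest located minimum, moves by 0.3 kcal/mol when free energy (harmonic, 1 atm) takes the place of electronic energy at B3LYP-D3(BJ)/def2-SVP in the gas phase: the two values count as about the same.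

Does the treatment of the low modes move it? The computed value is a barrier of 19.7 kcal/mol above the reactant at its lowest located minimum, in free energy (low modes after Grimme, 1 atm) at ωB97M-V/def2-TZVP//B3LYP-D3(BJ)/def2-SVP in the gas phase. The barrier, counted from the reactant at its lowest located minimum, moves by 0.1 kcal/mol when free energy (low modes after Grimme, 1 atm) takes the place of electronic energy at B3LYP-D3(BJ)/def2-SVP in the gas phase: the two values count as about the same.

And the standard state? The step has a barrier of 19.9 kcal/mol above the reactant at its lowest located minimum, in free energy (harmonic, 1 M) at ωB97M-V/def2-TZVP//B3LYP-D3(BJ)/def2-SVP in the gas phase. With the low modes after Grimme it has a barrier of 19.7 kcal/mol above the reactant at its lowest located minimum, in free energy (low modes after Grimme, 1 M) at ωB97M-V/def2-TZVP//B3LYP-D3(BJ)/def2-SVP in the gas phase.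

What do other levels of theory give on the same structures? Here the kind of energy returns to the electronic one, and with the saddle point and the minima on both sides kept as optimised at B3LYP-D3(BJ)/def2-SVP, the barrier in electronic energy above the reactant at its lowest located minimum in the gas phase comes to 20.0 kcal/mol at B3LYP-D3(BJ)/def2-SVP, 19.9 kcal/mol at B3LYP-D3(BJ)/def2-TZVP, 20.2 kcal/mol at PBE0-D3(BJ)/def2-SVP and 19.6 kcal/mol at ωB97M-V/def2-TZVP.

How does each level stand against the level of the geometries? Going from B3LYP-D3(BJ)/def2-SVP to B3LYP-D3(BJ)/def2-TZVP//B3LYP-D3(BJ)/def2-SVP, in electronic energy in the gas phase, moves the barrier, counted from the reactant at its lowest located minimum, by 0.1 kcal/mol: the two values count as about the same. Going from B3LYP-D3(BJ)/def2-SVP to PBE0-D3(BJ)/def2-SVP//B3LYP-D3(BJ)/def2-SVP, in electronic energy in the gas phase, moves the barrier, counted from the reactant at its lowest located minimum, by 0.2 kcal/mol: the two values count as about the same.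

Where does the step lead, once the fused ring has closed? The closure has a reaction energy of 0.7 kcal/mol between the minima at the two ends of the path, in electronic energy at B3LYP-D3(BJ)/def2-SVP in the gas phase. The step has a reaction energy of -5.5 kcal/mol between the minima at the two ends of the path, in electronic energy at ωB97M-V/def2-TZVP//B3LYP-D3(BJ)/def2-SVP in the gas phase.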